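Two bonds have to break in `CC(C)=[C:7]1[O:3][C:9](=O)[C@H:2]1C(=O)C(F)(F)F>>CC(C)=[C:7]=[CH:2]C(=O)C(F)(F)F.O=[C:9]=[O:3]`: C2-C9 and O3-C7. As drawn, from left to right, this step is a loss of carbon dioxide from a 4-alkylidene beta-lactone to an allene. The starting material is built on a four-membered ring of C2, C7, O3 and C9. C9 is the ring's carbonyl carbon, bonded to O3, to C2 and to its own carbonyl oxygen. C7 carries a double bond to a carbon outside the ring, and that carbon bears two methyl groups. C2 is a stereocentre with one hydrogen and a trifluoroacetyl group, attached through that group's carbonyl carbon. Breaking C2-C9 and O3-C7 opens the ring at two opposite edges and splits it into two molecules. One contains C9, O3 and the carbonyl oxygen on C9: C9-O3 rises to a double bond, and this molecule is carbon dioxide, with C9 as its central atom. The other contains C2 and C7, and C2-C7 rises to a double bond. C7 then has a double bond on each side, one to C2 and one to the carbon with the two methyl groups, and it is the central carbon of the allene. Every structure stays as optimised in the gas phase; a solvent model changes the energy alone; the level is B3LYP-D3(BJ)/def2-SVP throughout, and the kind of energy is electronic; as its zero a barrier has the reactant at its lowest located minimum. In the gas phase this step's barrier is 37.5 kcal/mol; in a conductor-like polarizable continuum model of toluene it is 37.1 kcal/mol: the change of medium shifts the barrier by -0.4 kcal/mol. With 60 steps of this class counted, a median shift of -1.1 kcal/mol is found, and a span of -1.9 kcal/mol to -0.2 kcal/mol for eight of ten; this step belongs to those counted and lies within that span. As for a further step of this class, its barrier in the gas phase less 1.1 kcal/mol stands for the one in the conductor-like model of toluene, the margin being 0.9 kcal/mol, the span's greatest distance from the median; the margin speaks of the shift alone and leaves open whether the continuum model is right; more than half of the median shift is margin here (0.9 kcal/mol of 1.1 kcal/mol): the direction carries to a further step, the size much less so. This step's barrier by the rule is 37.5 kcal/mol less 1.1 kcal/mol, which is 36.4 kcal/mol; in the conductor-like model of toluene the calculation finds 37.1 kcal/mol; the two lie 0.7 kcal/mol apart, inside the margin; the barrier in the gas phase, left as it is, lies 0.4 kcal/mol from the value computed in the conductor-like model of toluene: nearer than the rule's estimate.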